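The reactant `CO[C:3]1=[CH:9][C:1](=O)[C@@H:5]1C[Si](C)(C)C` is a four-membered ring. C1 carries the carbonyl oxygen. C3 carries a methoxy group and is joined by the ring double bond to C9, which bears a hydrogen. C5 carries a hydrogen and a trimethylsilylmethyl group, and it sits between C1 and C3.

What has to change? C1-C5 breaks and the ring opens. C1-C9 rises to a double bond, C3-C5 rises to a double bond, and C9-C3 drops to a single bond. Written with the labels, the Z-alkene step is `CO[C:3]1=[CH:9][C:1](=O)[C@@H:5]1C[Si](C)(C)C>>CO/[C:3]([CH:9]=[C:1]=O)=[CH:5]\C[Si](C)(C)C`.

Where, then, is the fork? The same four bonds change on both paths, and the paths go by the new alkene between C3 and C5. The Z-alkene path ends at `CO/[C:3]([CH:9]=[C:1]=O)=[CH:5]\C[Si](C)(C)C`, and the E-alkene path ends at `CO/[C:3]([CH:9]=[C:1]=O)=[CH:5]/C[Si](C)(C)C`. The two products carry the same groups and differ in how the trimethylsilylmethyl group on C5 lies across that double bond.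

What should separate the two paths? The forecaster reasoned that the group on C5 would turn away from the forming ketene on the Z-alkene path. It reasoned that the same group would turn inward toward the ketene framework on the E-alkene path. The forecaster argued that the inward turn would press the silicon-bearing arm toward the carbonyl oxygen. It also judged that the carbon-silicon bond would align with the breaking bond and donate electron density. The forecaster thought that such a donor should stay out of the region where the new pi system forms. The methoxy group on C3 was thought to leave the choice of rotation unchanged. The forecaster expected that the Z-alkene path would have the lower barrier. It guessed a definite size for the gap as well.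

The level is ωB97M-V/def2-TZVP//B3LYP-D3(BJ)/def2-SVP in the gas phase and the energies are given in electronic energy, unless something else is named; a barrier is counted from the reactant at its lowest located minimum. The blind forecast that the Z-alkene path would have the lower barrier holds: the barrier in electronic energy above the reactant at its lowest located minimum at ωB97M-V/def2-TZVP//B3LYP-D3(BJ)/def2-SVP in the gas phase on the E-alkene path, 31.4 kcal/mol, is higher than that on the Z-alkene path, 26.4 kcal/mol. On the size of the gap, the blind forecast of 6.0 kcal/mol for the gap by which the Z-alkene path would lie below the other, both barriers taken in electronic energy above the reactant at its lowest located minimum at ωB97M-V/def2-TZVP//B3LYP-D3(BJ)/def2-SVP in the gas phase, came out 1.0 kcal/mol too large, which counts as a hit.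

Stated as one difference, the barrier in electronic energy above the reactant at its lowest located minimum at ωB97M-V/def2-TZVP//B3LYP-D3(BJ)/def2-SVP in the gas phase of the Z-alkene path lies 5.0 kcal/mol below that of the E-alkene path. The Z-alkene path is favoured over the E-alkene path, of the paths computed.

How far has each path gone at its transition state, and what do the two carbons of the breaking bond carry there? Charges are IAO charges and bond orders are Wiberg bond orders in the IAO basis, at B3LYP-D3(BJ)/def2-SVP. The Z-alkene transition state is central, while the E-alkene transition state is late.

For the carbon that keeps the carbonyl oxygen, the charge on C1 at the E-alkene transition state, 0.41 e, is more positive than that at the Z-alkene transition state, 0.38 e. At the other end of the bond being broken, the charge on C5 at the E-alkene transition state, -0.24 e, and that at the Z-alkene transition state, -0.23 e, are about the same.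

What of the two ketene products themselves? For these, the reaction energy in electronic energy between the separate, relaxed molecules of the two sides at ωB97M-V/def2-TZVP//B3LYP-D3(BJ)/def2-SVP in the gas phase on the Z-alkene path, 6.8 kcal/mol, is higher than that on the E-alkene path, 5.7 kcal/mol.

One more comparison remains, from the method that supplied the geometries. The barrier in electronic energy above the reactant at its lowest located minimum at B3LYP-D3(BJ)/def2-SVP in the gas phase on the Z-alkene path, 22.9 kcal/mol, is lower than that on the E-alkene path, 28.7 kcal/mol.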